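Look first at what is drawn. The reactant `N=[C:7]=[N:9][N:1]=[C:6]=N` has two cumulated arms. On one arm the carbon C6 is double-bonded to the ring-to-be nitrogen N1 and to a terminal imino nitrogen that carries a hydrogen. On the other arm C7 is double-bonded to N9 and to its own terminal imino nitrogen. The two arms are joined through N1 and N9. What must happen to reach the product `[H]/N=[c:7]1/[c:6](=N/[H])[n:1][n:9]1`? The bond C6-C7 forms, and the four atoms C6, C7, N9 and N1 become a small ring, with the two imino groups left outside it. At the transition state the reacting atoms form a ring of four atoms.

What would you say from the structures alone? A forecaster who saw no number reasoned that each arm would have to leave its roughly linear shape for ring angles near a right angle. It reasoned that this cost would come in well ahead of any return from the new bond. The forecaster thought that the lone pairs on the two linked nitrogens would end up nearly eclipsed in the small ring, and it expected repulsion from that. From these points the forecaster concluded that the barrier would be high. The forecaster assumed that the ring would be no better off than the open chain, and it inferred that the transition state should be late. The forecaster pictured the bond change as one continuous conversion, so it expected a path in one stage.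

Now walk along the path. A word on conventions comes first: what follows is electronic energy at B3LYP-D3(BJ)/def2-SVP in the gas phase wherever nothing else is named, with each barrier counted from the minimum at the reactant end of the path. You also need to know how a bond is scored, and the bond orders are of Wiberg's kind, in the IAO basis.

Where do the two carbons stand on the way up? Keep your eye on the gap between them: at 24% of the stretch of the path in which the bonds change the electronic energy at B3LYP-D3(BJ)/def2-SVP in the gas phase is 52.0 kcal/mol above the minimum at the reactant end of the path, with C6-C7 at 2.05 Å (bond order 0.24).

How high is the top? The path's summit shows a 55.5 kcal/mol barrier in electronic energy above the minimum at the reactant end of the path at B3LYP-D3(BJ)/def2-SVP in the gas phase. On the same geometries the second level gives a 52.0 kcal/mol barrier in electronic energy above the minimum at the reactant end of the path at ωB97M-V/def2-TZVP//B3LYP-D3(BJ)/def2-SVP in the gas phase. As to the height, the blind forecast of 45.0 kcal/mol for the barrier in electronic energy above the minimum at the reactant end of the path at B3LYP-D3(BJ)/def2-SVP in the gas phase came out 10.5 kcal/mol too low.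

And where on the path does that summit lie? The blind forecast that the transition state would be late does not hold: judged by how far the bond changes have come, the transition state is early.

Next, go to the product end and look at the same pair of carbons again: at 97% of the stretch of the path in which the bonds change the electronic energy at B3LYP-D3(BJ)/def2-SVP in the gas phase is 24.2 kcal/mol above the minimum at the reactant end of the path, with C6-C7 at 1.62 Å (bond order 0.88).

One question is left, the number of stages between the two ends. The blind forecast that the path would run in one stage holds: the path runs in one stage.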